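`[Pd+:1]([c:2]1ccc(s1)/C=C1\C(N=C(S1)Nc1cc(C(C)(C)C)on1)=O)(<-[OH:6][B-:5](O)([c:4]1ccc(F)cc1)O)<-[P:3](c1ccccc1)(C)C`

I start with what stays put. The thiophene ring stays on Pd1 through C2. O6 stays on both Pd1 and B5. The fluorine stays on its ring, at the far side from C4. The chain beyond the thiophene, with its ring of sulfur and nitrogen, its isoxazole and its tert-butyl group, stays untouched. Here is the step.

`[Pd+:1]([c:2]1ccc(s1)/C=C1\C(N=C(S1)Nc1cc(C(C)(C)C)on1)=O)(<-[OH:6][B-:5](O)([c:4]1ccc(F)cc1)O)<-[P:3](c1ccccc1)(C)C>>[Pd:1](<-[P:3](C)(c1ccccc1)C)([c:4]1ccc(F)cc1)([c:2]1sc(/C=C2/SC(Nc3cc(on3)C(C)(C)C)=NC2=O)cc1)<-[OH:6][B:5](O)O`

The step is a transmetalation from a bound boronate. On Pd1 I read C2, O6 and P3, and the drawing puts a positive charge there. The phosphine is dimethylphenylphosphine, bound through P3. On B5 I read three hydroxyl oxygens, O6 among them, plus the fluorophenyl ring through C4, and a negative charge. At the start C4 is bound to B5 and already reaches the fourth site on Pd1. The bond Pd1-C4 is completed, and C4-B5 is lost. OrbMol v2, a neural network potential, gave the geometries and energies. At the end both charges are gone, and B5 holds its three oxygens and sits on Pd1 through O6.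

The forecaster, seeing only the drawing, took the anionic, tetrahedral boron as priming its aryl group to migrate, with the fluorine withdrawing only slightly and the remote substituent on the thienyl ring acting as a spectator. It saw C4 already in loose contact with palladium and judged that the step mainly tightened a ring made of Pd1, O6, B5 and C4. It pictured the aryl ring at C4 tilting while boron flattened toward a neutral boric acid still held through O6. It named the main cost as the entry of C4 into the site opposite the strongly donating phosphine, a poor place for a strongly bound aryl group. It counted the charge separation in the gas phase as a help, because the transfer neutralised the zwitterion, and it settled on a modest barrier. It placed the saddle point fairly early to central, with the palladium-carbon contact largely established and the carbon-boron bond stretched only moderately.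

Now the calculation. Barriers are measured from the first minimum and given as gas-phase electronic energy. I trace the path, and it crosses a saddle point 12.2 kcal/mol above the start. Only one starting conformer was followed. I set that beside the forecast. For the barrier the guess was 10.0 kcal/mol, 2.2 kcal/mol too low. Then I compare the two ends. End minus start is -0.6 kcal/mol, too little to call one the lower. The potential was trained to reproduce ωB97M-V/def2-TZVPD results.

Two distances carry the story. Pd1-C4 reads 2.15 Å at the transition state, against 2.31 Å in the first minimum and 2.03 Å in the second minimum. On the forming bond at the saddle point the forecaster said 2.28 Å, which is 0.13 Å too long. C4-B5 is 1.65 Å in the first minimum and 2.02 Å at the transition state. For the breaking bond at the saddle point the guess was 1.83 Å, 0.19 Å too short. Now I turn to the shape of the ring and the metal. The angle Pd1-C4-B5 goes from 85° in the first minimum to 75° at the transition state. At the transition state the four atoms on Pd1 pair off, C4 across from P3 and O6 across from C2. The angle P3-Pd1-C4 goes from 176° at the transition state to 176° in the second minimum. I check the two bonds that stay. Pd1-P3 goes from 2.23 Å in the first minimum to 2.28 Å at the transition state and to 2.36 Å in the second minimum. The earlier and later steps of the cycle were not computed. Pd1-C2 keeps the value 1.97 Å from start to end.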